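Look at the reactant with me, `C[N:9]([CH2:3][CH:2]=[CH2:7])[C:4](c1ccccn1)=[CH2:1]`, and read what sits around the reacting atoms. N9 carries three carbon groups: a methyl group, the allyl chain that starts at C3, and the vinylic carbon C4. C4 in turn bears a pyridyl ring, attached next to the ring nitrogen, and a double bond to the terminal methylene C1. Along the allyl chain, C3 is a methylene, C2 a methine, and C7 the terminal methylene of the alkene.

Now the product, `C/[N:9]=[C:4](\c1ccccn1)[CH2:1][CH2:7][CH:2]=[CH2:3]`. What has happened? C1-C7 forms, and N9-C3 breaks. Around them the double bonds move over by one place. C4-N9 rises to a double bond, and C1-C4 drops to a single bond. C3-C2 rises to a double bond, and C2-C7 drops to a single bond. The methyl group stays on N9 and the pyridyl ring stays on C4. You can trace the reacting atoms in a loop: C1, C4, N9, C3, C2, C7, and back to C1. At the saddle point these six atoms form a ring, and the optimised structure has it as a boat.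

How high is the climb to that saddle point? A barrier is always a barrier at some level. Here is the convention for what comes next: energies are given in electronic energy at B3LYP-D3(BJ)/def2-SVP in the gas phase, unless something else is named, and a barrier is counted from the reactant at its lowest located minimum. The saddle point and the minima on both sides were optimised at that level, and every other level named below is a single point on those geometries.

What does the barrier do when you go to another level? Begin with the dispersion term: at B3LYP-D3(BJ)/def2-SVP, in electronic energy, the D3(BJ) dispersion term lowers the barrier, counted from the reactant at its lowest located minimum, by 1.8 kcal/mol. Next, keep the dispersion term and exchange the basis set: in electronic energy in the gas phase, the change from B3LYP-D3(BJ)/def2-SVP to B3LYP-D3(BJ)/6-31G(d)//B3LYP-D3(BJ)/def2-SVP lowers the barrier, counted from the reactant at its lowest located minimum, by 1.4 kcal/mol. Then comes the triple-zeta set: in electronic energy in the gas phase, the change from B3LYP-D3(BJ)/def2-SVP to B3LYP-D3(BJ)/def2-TZVP//B3LYP-D3(BJ)/def2-SVP moves the barrier, counted from the reactant at its lowest located minimum, by 0.3 kcal/mol, which counts as about the same. Finally, turn to the remaining level: in electronic energy in the gas phase, the change from B3LYP-D3(BJ)/def2-SVP to M06-2X/6-311+G(d,p)//B3LYP-D3(BJ)/def2-SVP raises the barrier, counted from the reactant at its lowest located minimum, by 4.1 kcal/mol.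

And the barriers themselves, in that order of levels? Here they stand side by side: on the geometries optimised at B3LYP-D3(BJ)/def2-SVP, the saddle point's and those of the minima on both sides, the barrier in electronic energy above the reactant at its lowest located minimum in the gas phase comes to 36.9 kcal/mol at B3LYP-D3(BJ)/def2-SVP, 38.8 kcal/mol at B3LYP/def2-SVP, 35.5 kcal/mol at B3LYP-D3(BJ)/6-31G(d), 36.6 kcal/mol at B3LYP-D3(BJ)/def2-TZVP and 41.0 kcal/mol at M06-2X/6-311+G(d,p).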